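`C[Si](C)(C)C[N+:5]([BH3-:9])=[CH2:7]>>C[Si](C)(C)C[N:5]([BH2:9])[CH3:7]`

`COc1ccc([N+:5]([BH3-:9])=[CH2:7])cc1>>COc1ccc([N:5]([BH2:9])[CH3:7])cc1`

The two reactions shown share their class: either one, taken from left to right as drawn, is a hydride shift from boron to carbon in the Lewis adduct of a borane and an imine.

In both reactions the reacting atoms are N5, B9, H9 and C7. On each left-hand side, N5 bears a formal positive charge and is joined by a double bond to C7, a methylene carbon, and by a single bond to B9. B9 bears a formal negative charge and three hydrogens, H9 among them. On each right-hand side, neither N5 nor B9 bears a formal charge; B9 carries two hydrogens and C7 is a methyl carbon. The right-hand side has a new bond, H9-C7, and B9-H9 is lost; C7-N5 drops to a single bond. The one changed group stands on N5. In the (trimethylsilyl)methyl member it is a methylene carbon joined to N5 and to a silicon atom that bears three methyl groups. In the 4-methoxyphenyl member it is a benzene ring joined to N5 through one ring carbon, with the methoxy group on the ring carbon opposite. On both sides of each reaction the group sits on N5, an atom whose bonds change, and is bonded to neither B9 nor C7.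

The same structures, those optimised at B3LYP-D3(BJ)/def2-SVP, are used at both levels; reaction energies are ranked with their signs, the more negative being the lower, and not ranked at 1.0 kcal/mol or less apart; the four reaction energies are electronic energies, computed for the gas phase; right-hand side less left-hand side, taken between the reactant and the product, each at its lowest located minimum: that is either member's reaction energy.

The reaction energies at M06-2X/def2-TZVP are -26.9 kcal/mol (the (trimethylsilyl)methyl member) and -31.9 kcal/mol (the 4-methoxyphenyl member); the 4-methoxyphenyl member's reaction energy is the lower of the two, by 5.0 kcal/mol.

Taken at ωB97M-V/def2-TZVP, the reaction energy is -26.5 kcal/mol in the (trimethylsilyl)methyl member's case and -31.0 kcal/mol in the 4-methoxyphenyl member's: a difference of 4.5 kcal/mol, and the 4-methoxyphenyl member lies lower.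

The 4-methoxyphenyl member's reaction energy less the (trimethylsilyl)methyl member's equals the energy of an exchange on paper, in which the 4-methoxyphenyl member's reaction runs forwards and the (trimethylsilyl)methyl member's backwards.

On going from M06-2X/def2-TZVP to ωB97M-V/def2-TZVP the reaction energy of the (trimethylsilyl)methyl member shifts by +0.4 kcal/mol, the one of the 4-methoxyphenyl member by +0.9 kcal/mol: the difference goes from -5.0 kcal/mol to -4.5 kcal/mol, a change of 0.5 kcal/mol.

For this class the count runs over 115 pairs, which draw on 80 reactions: a pair's difference changes by a median of 0.2 kcal/mol, against 0.6 kcal/mol for a reaction energy alone, both as sizes; in eight pairs out of ten the change is 0.4 kcal/mol or less; a lower member is named at M06-2X/def2-TZVP in 82 pairs; at ωB97M-V/def2-TZVP that member stays lower in 78, gives way in none, and the call is too close in 4; this pair was itself counted.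

For one more pair from the class, estimate the difference at ωB97M-V/def2-TZVP by the one at M06-2X/def2-TZVP; eight times out of ten the two lie within 0.4 kcal/mol; in 78 of the 82 ranked pairs the lower member stays the same; single reaction energies are shifted at least twice as much, 0.6 kcal/mol against 0.2 kcal/mol in the median; whether either level is right in itself, these counts do not say.

Held against that rule, this pair's difference changes by 0.5 kcal/mol, outside the rule's 0.4 kcal/mol; and the 4-methoxyphenyl member keeps the lower reaction energy from M06-2X/def2-TZVP to ωB97M-V/def2-TZVP.

How often such an estimate holds was counted on some computed cases of the class; for further cases it may hold less often.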